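We start with what sits on and next to the reacting atoms in `CC(C)/[C:1](=[CH:4]\COC[CH:6]=[CH2:7])[CH:8]=[CH2:5]>>CC(C)[C:1]1=[CH:8][CH2:5][CH2:7][C@@H:6]2COC[C@@H:4]21`. C1 carries an isopropyl group. C8 stands between C1 and C5, and C5 is a methylene end. C4 carries a methylene, which leads through the ether oxygen and a second methylene to C6, and C7 is the other methylene end. So C4-C6 forms and C5-C7 forms. C1-C8 rises to a double bond, while C4-C1, C8-C5 and C6-C7 each drop to a single bond. As drawn, the product holds a six-membered carbon ring fused to a five-membered ring containing the oxygen.

As drawn, from left to right, this step is an intramolecular Diels-Alder reaction.

The forecaster reasoned that neither partner was electronically activated. It expected the cost of distorting both pi systems to be paid in full. The forecaster thought the tether would help by holding the partners together. It also expected the short tether to compress the angle at which C4-C6 forms. For the energy of the whole step, the forecaster reasoned that exchanging two pi bonds for two sigma bonds should release a great deal. It expected the lost diene conjugation and the new bicyclic framework to return some of that gain. The trisubstituted alkene between C1 and C8 should be well stabilized.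

Before we write an energy, we agree on one thing: the setting, unless another is named: electronic energy, ωB97M-V/def2-TZVP//B3LYP-D3(BJ)/def2-SVP, the gas phase, with a barrier measured from the reactant at its lowest located minimum. So how high is the climb? In the calculation we find a barrier that comes to 23.8 kcal/mol above the reactant at its lowest located minimum, in electronic energy at ωB97M-V/def2-TZVP//B3LYP-D3(BJ)/def2-SVP in the gas phase. As for that height, the blind forecast of 27.0 kcal/mol for the barrier in electronic energy above the reactant at its lowest located minimum at ωB97M-V/def2-TZVP//B3LYP-D3(BJ)/def2-SVP in the gas phase lies 3.2 kcal/mol over the calculated value.

Now we walk along the kinds of energy. With zero-point energy on the board, we write a barrier that comes to 24.5 kcal/mol above the reactant at its lowest located minimum, in electronic energy with zero-point energy at ωB97M-V/def2-TZVP//B3LYP-D3(BJ)/def2-SVP in the gas phase. Enthalpy comes next, with a barrier that comes to 23.1 kcal/mol above the reactant at its lowest located minimum, in enthalpy at ωB97M-V/def2-TZVP//B3LYP-D3(BJ)/def2-SVP in the gas phase. The free energy of activation is the difference in free energy between the transition state and the reactant, at a stated temperature and standard state. Here the calculation has a barrier that comes to 27.0 kcal/mol above the reactant at its lowest located minimum, in free energy (harmonic, 1 atm) at ωB97M-V/def2-TZVP//B3LYP-D3(BJ)/def2-SVP in the gas phase. The treatment of the low modes brings us to a barrier that comes to 26.2 kcal/mol above the reactant at its lowest located minimum, in free energy (low modes after Grimme, 1 atm) at ωB97M-V/def2-TZVP//B3LYP-D3(BJ)/def2-SVP in the gas phase. The standard state is our next entry, and there we note a barrier that comes to 26.2 kcal/mol above the reactant at its lowest located minimum, in free energy (low modes after Grimme, 1 M) at ωB97M-V/def2-TZVP//B3LYP-D3(BJ)/def2-SVP in the gas phase.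

Where does the count begin? The minimum at the reactant end of the path is a starting point of its own, and from it we have a barrier that comes to 23.8 kcal/mol above the minimum at the reactant end of the path, in electronic energy at ωB97M-V/def2-TZVP//B3LYP-D3(BJ)/def2-SVP in the gas phase.

Now, where does the step lead? The path ends with a -40.0 kcal/mol reaction energy between the minima at the two ends of the path, in electronic energy at ωB97M-V/def2-TZVP//B3LYP-D3(BJ)/def2-SVP in the gas phase. We also note a -44.4 kcal/mol reaction energy between the reactant and the product, each at its lowest located minimum, in electronic energy at ωB97M-V/def2-TZVP//B3LYP-D3(BJ)/def2-SVP in the gas phase. The board also holds a -37.1 kcal/mol reaction energy between the minima at the two ends of the path, in electronic energy at B3LYP-D3(BJ)/def2-SVP in the gas phase. The blind forecast of -38.0 kcal/mol for the reaction energy in electronic energy between the reactant and the product, each at its lowest located minimum at ωB97M-V/def2-TZVP//B3LYP-D3(BJ)/def2-SVP in the gas phase lies 6.4 kcal/mol over the calculated value.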